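`[H]/N=[C:2](\[O:1][C:9](=C)[CH3:6])[NH:3]C`

The reacting atoms form a ring of five at the transition state: O1, C2, N3, C6 and C9. In the reactant `[H]/N=[C:2](\[O:1][C:9](=C)[CH3:6])[NH:3]C` four of the ring's links are already bonds. O1 is joined to C2 and to C9, C2 carries N3, and C9 carries the methyl carbon C6. The fifth link, between C6 and N3, is open. In the product `[H]/N=[C:2](\[O:1][C-:9]=C)[NH+:3](C)[CH3:6]` the methyl group stands on nitrogen. The whole change is `[H]/N=[C:2](\[O:1][C:9](=C)[CH3:6])[NH:3]C>>[H]/N=[C:2](\[O:1][C-:9]=C)[NH+:3](C)[CH3:6]`.

Two bonds change in the drawn structures. C6-C9 breaks, and C6-N3 forms. The methyl group therefore passes from carbon to nitrogen across the ring, while O1 and C2 remain as the bridge between the two ends. As drawn, N3 ends with four substituents and a positive formal charge. C9 keeps only O1 and the terminal methylene carbon and bears a negative formal charge. The product is written with separated charges inside one molecule.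

Several things are open. How high does the energy stand along such a transfer? Where on the path does the transition state lie? How does the methyl carbon stand between its two partners at each place?

Two conventions are needed to follow the path. For the bonding measures, the bond orders are of Wiberg's kind, in the IAO basis and the charges are IAO charges. For the energies, what follows is electronic energy at B3LYP-D3(BJ)/def2-SVP in the gas phase wherever nothing else is named, with each barrier counted from the minimum at the reactant end of the path.

Near the reactant end the thing to look at is the position of C6 relative to C9 and N3. The calculation gives that at 3% of the stretch of the path in which the bonds change the electronic energy at B3LYP-D3(BJ)/def2-SVP in the gas phase is 44.0 kcal/mol above the minimum at the reactant end of the path, with C6-N3 at 2.51 Å (bond order 0.02), C6-C9 at 1.87 Å (0.94).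

The next question is the location of the top of the path. According to the calculation, the transition state lies at 71% of the stretch of the path in which the bonds change. As to its character, judged by how far the bond changes have come, the transition state is central. The calculation gives for the climb a barrier of 110.1 kcal/mol in electronic energy above the minimum at the reactant end of the path at B3LYP-D3(BJ)/def2-SVP in the gas phase. On the same geometries the calculation also gives a barrier of 112.6 kcal/mol in electronic energy above the minimum at the reactant end of the path at ωB97M-V/def2-TZVP//B3LYP-D3(BJ)/def2-SVP in the gas phase.

How do the two bond changes run along the path? The calculation finds that along the path the bonds change in one stage. For each bond a midpoint of its change can be given. In the calculation, C6-C9 reaches half of its change at 62% of the stretch of the path in which the bonds change, and C6-N3 reaches half of its change at 69% of that stretch.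

What remains is to look at the methyl carbon on the product side of the top, again through its two distances and bond orders. The calculation gives that at 75% of the stretch of the path in which the bonds change the electronic energy at B3LYP-D3(BJ)/def2-SVP in the gas phase is 109.7 kcal/mol above the minimum at the reactant end of the path, with C6-N3 at 1.90 Å (bond order 0.57), C6-C9 at 2.40 Å (0.34).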